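Begin with the drawing: `C1CCC([C@@H:1]2[CH:4]=[CH:9][O:5]2)C1>>C1CCC(/[CH:1]=[CH:4]\[CH:9]=[O:5])C1`. The left-hand molecule holds a four-membered ring with one oxygen in it, and a five-membered carbon ring hangs from that. What sits where? The cyclopentyl group is the one substituent on the oxygen ring. C1 carries it, and C1 also bears O5 and one hydrogen. C1 is a stereocentre on the left and an alkene carbon on the right. Next to it lies C4, joined by a double bond to C9, and C9 closes the ring through O5. C4 and C9 each carry one hydrogen, and neither carries any other group.

What has to change? O5-C1 breaks, and no new pair of atoms is joined. O5-C9 rises to a double bond, C4-C1 rises to a double bond, and C9-C4 drops to a single bond. The right-hand molecule is an open chain with an aldehyde end at C9.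

The step drawn here, read from left to right, is a four-electron ring opening of a 2H-oxete.

The drawing gives the two ends and nothing between them. What has to be known, then? Start with the one bond that goes: how long is it at the saddle point? The calculation has O5-C1 measuring 1.48 Å at the reactant end of the path and O5-C1 measuring 2.04 Å at the transition state.

A length alone gives no measure of the bonding that remains, and it is silent on the other three bonds. The bond orders are of Wiberg's kind, in the IAO basis and the charges are IAO charges, at B3LYP-D3(BJ)/def2-SVP. The saddle point carries an O5-C1 bond order of 0.47 at the transition state, and O5-C1 has covered 52% of the way to its product bond order. Around the rest of the ring stand an O5-C9 bond order of 1.39, a C4-C1 bond order of 1.24 and a C9-C4 bond order of 1.51.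

Does the opening of the ring move charge onto either end of the breaking bond? The oxygen end carries -0.38 e on O5 at the reactant end of the path and -0.45 e on O5 at the transition state. The carbon end carries 0.12 e on C1 at the reactant end of the path and 0.13 e on C1 at the transition state.

Where on the path does this structure lie, and do the four changes run through one stretch of it or through separate ones? This is a central transition state, and along the path the bonds change in one stage.

That leaves the question of height, and of where the step ends. What follows is electronic energy at ωB97M-V/def2-TZVP on geometries from B3LYP-D3(BJ)/def2-SVP in the gas phase wherever nothing else is named, with each barrier counted from the reactant at its lowest located minimum. The climb comes to a barrier of 30.5 kcal/mol in electronic energy above the reactant at its lowest located minimum at ωB97M-V/def2-TZVP//B3LYP-D3(BJ)/def2-SVP in the gas phase. The step ends with a -21.8 kcal/mol reaction energy in electronic energy between the separate, relaxed molecules of the two sides at ωB97M-V/def2-TZVP//B3LYP-D3(BJ)/def2-SVP in the gas phase.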